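The two reactants are `[CH:3]#[C:4]C` and `[CH:6]#[C:7][CH2:8]C`, each a terminal alkyne. In the first, C4 carries a methyl group and C3 carries a hydrogen atom. In the second, C6 is the terminal carbon with its own hydrogen atom, C7 is the inner alkyne carbon, and C8 is the saturated carbon next to the triple bond. C8 bears H8 and a methyl group. The labelled reaction is `C[C:4]#[CH:3].C[CH2:8][C:7]#[CH:6]>>C[C:4](=[CH2:3])[CH:6]=[C:7]=[CH:8]C`. Reading it off, C4-C6 forms and joins the two molecules. C3-H8 forms and C8-H8 breaks, so H8 moves from one molecule to the other. C4-C3 drops to a double bond. C6-C7 drops to a double bond, and C8-C7 rises to a double bond, so the product `[CH2:3]=[C:4](C)[CH:6]=[C:7]=[CH:8]C` holds an allene unit next to a branched alkene. The six reacting atoms C3, C4, C6, C7, C8 and H8 make up a ring in the transition state.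

From the structures alone, the forecaster reasoned that all changes belong to a single cyclic array and that the path would therefore run through one transition state with no intermediate. Neither alkyne carries an activating group in the forecaster's view, so a high barrier was expected. The forecaster judged the reaction to be moderately exothermic and therefore expected a transition state in the middle of the path. The forecaster thought that C4 would reach the terminal C6 at the outset, and that the transfer of H8 would trail the carbon-carbon bond.

Two conventions are needed for following the path. For the energies, the level is B3LYP-D3(BJ)/def2-SVP in the gas phase and the energies are given in electronic energy, unless something else is named; a barrier is counted from the complex of the two partners. For the bonds, the bond orders are of Wiberg's kind, in the IAO basis and the charges are IAO charges.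

The place to look near the reactant end is the position of H8 between its two carbon atoms, and the gap between C4 and C6: 2% into the stretch of the path in which the bonds change, the electronic energy at B3LYP-D3(BJ)/def2-SVP in the gas phase stands at 18.0 kcal/mol above the complex of the two partners; C3-H8 is 1.98 Å long (bond order 0.05), C4-C6 is 2.60 Å long (0.04), C8-H8 is 1.10 Å long (0.86). The next thing to look at is the same three contacts near the middle of the stretch, where H8 stands between C8 and C3: 50% into that stretch the energy stands at 29.2 kcal/mol; C3-H8 is 1.38 Å long (bond order 0.51), C4-C6 is 2.12 Å long (0.47), C8-H8 is 1.40 Å long (0.40).

Where does the top of the path lie between these two points? According to the calculation, the transition state comes at 43% of the stretch of the path in which the bonds change. On the position of the transition state: the blind forecast that the transition state would be central does not hold: judged by how far the bond changes have come, the transition state is early. How far along are the individual bonds there? The calculation finds that at the transition state, C8-H8 and C4-C6 are about equally far along, and that C8-H8 and C3-H8 are about equally far along at the transition state. On the sequence: the blind forecast that C4-C6 would change before C8-H8 along the path stays open: the calculation does not settle it. On the shape of the path: the forecast that the path would run in one stage holds: the path has a single stage.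

How high is the top? The calculation gives a 31.8 kcal/mol barrier in electronic energy above the complex of the two partners at B3LYP-D3(BJ)/def2-SVP in the gas phase. The calculation also gives a 38.7 kcal/mol barrier in electronic energy above the complex of the two partners at ωB97M-V/def2-TZVP//B3LYP-D3(BJ)/def2-SVP in the gas phase. On the height: the blind forecast of 38.0 kcal/mol for the barrier in electronic energy above the complex of the two partners at B3LYP-D3(BJ)/def2-SVP in the gas phase came out 6.2 kcal/mol too high.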